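In `CC/[CH:6]=[N+:1](/C)[O-:7].C[Se][CH:5]=[CH2:4]>>CC[C@H:6]1[N:1](C)[O:7][CH2:4][C@@H:5]1[Se]C`, two bonds have to form, C6-C5 and O7-C4, and none is drawn as breaking outright. C6-N1 drops to a single bond, and C5-C4 drops to a single bond. C6 carries the ethyl group and N1 the methyl group; on the other partner, C5 carries the methylseleno group and C4 is the methylene end. In the drawn product, C6, N1, O7, C4 and C5 stand in one ring of five atoms. As drawn, from left to right, this step is a 1,3-dipolar cycloaddition of a nitrone to an alkene.

The saddle point of this step is endo, the reference group being the methylseleno group, and its reacting atoms form a ring of five atoms. That saddle point and the minima on both sides were optimised at B3LYP-D3(BJ)/def2-SVP in the gas phase. Every other level in this discussion is a single point on those geometries. Three things are open for this one case. What does going from the geometry's own level to each of the others do to the barrier? What barrier stands at each level? And what reaction energy does each level give?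

In what follows, here the level is B3LYP-D3(BJ)/def2-SVP in the gas phase, energies are told in electronic energy and a barrier is measured from the separated molecules, save where something else is named. The shifts come ahead of the barriers, one level at a time. Consider the dispersion term of the geometry's own level. At B3LYP-D3(BJ)/def2-SVP, in electronic energy, the D3(BJ) dispersion term lowers the barrier, counted from the separated molecules, by 9.0 kcal/mol. A second basis set comes next, with the same functional: in electronic energy in the gas phase, the change from B3LYP-D3(BJ)/def2-SVP to B3LYP-D3(BJ)/def2-TZVP//B3LYP-D3(BJ)/def2-SVP raises the barrier, counted from the separated molecules, by 4.9 kcal/mol. Then both functional and basis set differ from those of the geometry's own level: in electronic energy in the gas phase, the change from B3LYP-D3(BJ)/def2-SVP to M06-2X/6-31G(d)//B3LYP-D3(BJ)/def2-SVP moves the barrier, counted from the separated molecules, by 0.4 kcal/mol: the two values count as about the same. The same functional next comes with another basis set: in electronic energy in the gas phase, the change from B3LYP-D3(BJ)/def2-SVP to M06-2X/def2-TZVP//B3LYP-D3(BJ)/def2-SVP raises the barrier, counted from the separated molecules, by 6.1 kcal/mol. A third functional stands on the basis set of the geometry's own level: in electronic energy in the gas phase, the change from B3LYP-D3(BJ)/def2-SVP to ωB97X-D/def2-SVP//B3LYP-D3(BJ)/def2-SVP raises the barrier, counted from the separated molecules, by 2.5 kcal/mol.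

The barriers themselves come in the same order of levels. The calculation opens with a 9.2 kcal/mol barrier at B3LYP-D3(BJ)/def2-SVP in the gas phase, in electronic energy, above the separated molecules. With the dispersion term left out, it arrives at an 18.2 kcal/mol barrier at B3LYP/def2-SVP//B3LYP-D3(BJ)/def2-SVP in the gas phase, in electronic energy, above the separated molecules. A second basis set brings a 14.1 kcal/mol barrier at B3LYP-D3(BJ)/def2-TZVP//B3LYP-D3(BJ)/def2-SVP in the gas phase, in electronic energy, above the separated molecules. The next level yields a 9.6 kcal/mol barrier at M06-2X/6-31G(d)//B3LYP-D3(BJ)/def2-SVP in the gas phase, in electronic energy, above the separated molecules. Its neighbour in the series yields a 15.3 kcal/mol barrier at M06-2X/def2-TZVP//B3LYP-D3(BJ)/def2-SVP in the gas phase, in electronic energy, above the separated molecules. The third functional closes the series with an 11.7 kcal/mol barrier at ωB97X-D/def2-SVP//B3LYP-D3(BJ)/def2-SVP in the gas phase, in electronic energy, above the separated molecules.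

Now the reaction energies, taken in that order again. The first value is a reaction energy of -27.1 kcal/mol at B3LYP-D3(BJ)/def2-SVP in the gas phase, in electronic energy, between the separate, relaxed molecules of the two sides. With the dispersion term left out, the computed value is a reaction energy of -19.2 kcal/mol at B3LYP/def2-SVP//B3LYP-D3(BJ)/def2-SVP in the gas phase, in electronic energy, between the separate, relaxed molecules of the two sides. The other basis set brings a reaction energy of -20.5 kcal/mol at B3LYP-D3(BJ)/def2-TZVP//B3LYP-D3(BJ)/def2-SVP in the gas phase, in electronic energy, between the separate, relaxed molecules of the two sides. The next entry in the series is a reaction energy of -37.2 kcal/mol at M06-2X/6-31G(d)//B3LYP-D3(BJ)/def2-SVP in the gas phase, in electronic energy, between the separate, relaxed molecules of the two sides. Beside it stands a reaction energy of -29.0 kcal/mol at M06-2X/def2-TZVP//B3LYP-D3(BJ)/def2-SVP in the gas phase, in electronic energy, between the separate, relaxed molecules of the two sides. The third functional ends the series with a reaction energy of -33.4 kcal/mol at ωB97X-D/def2-SVP//B3LYP-D3(BJ)/def2-SVP in the gas phase, in electronic energy, between the separate, relaxed molecules of the two sides.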